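The drawing itself says which groups stand at the reacting atoms: `C[Si](C)(C)c1cccc(-[c:2]2[n:7][s:8][c:6](=O)[o:4]2)c1>>C[Si](C)(C)c1cccc([C:2]#[N+:7][S-:8])c1.O=[C:6]=[O:4]`. C2 carries a benzene ring, and that ring bears a trimethylsilyl group in the meta position to C2, with one ring carbon between the two points of attachment. C6 carries a carbonyl oxygen, the one atom outside the five-membered ring that is bonded to C6. N7, S8 and O4 carry nothing outside that ring: each is bonded only to its two ring neighbours. None of the five ring atoms bears a hydrogen; the hydrogens of the molecule all sit on the benzene ring and on the three methyl groups on silicon.

As drawn, from left to right, this step is a loss of carbon dioxide from a 1,3,4-oxathiazol-2-one to a nitrile sulfide.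

The starting molecule holds a ring of five atoms, running from C2 to N7, on to S8, on to C6, on to O4 and back to C2. One molecule goes in and two come out. Two of the ring bonds break in this step, C2-O4 and S8-C6. Cutting both divides the ring into two pieces: C6 with O4 on one side, C2 with N7 and S8 on the other.

The first piece is carbon dioxide. C6 keeps its carbonyl oxygen, and C6-O4 rises to a double bond, with C6 now doubly bonded to both oxygens.

The second piece keeps the benzene ring on C2. In it C2 and N7 are joined by a triple bond, and N7 and S8 stay bonded to each other, as they are in the ring. As drawn, N7 bears a positive formal charge and S8 a negative one. The reactant shows no formal charges, and carbon dioxide shows none, which leaves this pair of opposite charges in the nitrile sulfide alone, with a net charge of zero.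

C2-N7 and C6-O4 are both bonds that the ring has from the outset; the step joins no pair of atoms that were apart. The trimethylsilyl group and the benzene ring have the same bonds on both sides of the arrow.

How far have C2-O4 and S8-C6 come at the saddle point, and how high is the climb to it?

At B3LYP-D3(BJ)/def2-SVP in the gas phase: electronic energies, counted from the minimum at the reactant end of the path; a bond's progress is the share made of its change in Wiberg bond order between the path's two ends. The barrier comes to 33.4 kcal/mol, the reaction energy to +8.0 kcal/mol. The saddle point has C2-O4 at 2.05 Å (bond order 0.27) and S8-C6 at 2.18 Å (bond order 0.53). On the mean the two breaking bonds have come 62% of their way at the saddle point; the 44 steps of its class computed alike show a median of 62%, eight of ten between 61% and 63%: this step lies at that median. Halved at the median of their reaction energies, +8.6 kcal/mol, these steps show a median of 62% at the saddle points of the less uphill half and of 62% in the other half: within a point of each other: in this class the two halves do not part; this step is of the less uphill half. Three classes, computed alike and ordered by their median reaction energies, each with that median and, behind it, the median of how far the bonds have come at its saddle points: 1,461 steps of the kind a 1,3-dipolar cycloaddition of a nitrile oxide to an alkene: -34.6 kcal/mol, 26%; 195 steps of the kind a rearrangement of an isocyanide to a nitrile: -19.3 kcal/mol, 61%; this step's own class, 44 steps: +8.6 kcal/mol, 62%. Of every 100 steps of this step's class 100 have the bond in C2-O4's place further along at the saddle point, 0 the one in S8-C6's place, and in 0 the two are level or no call can be made; in this step C2-O4 is the further along. Eight of ten or more of the steps of this step's class keep within one point of its median; allow for as much on a next step of the class. With the geometries unchanged, a better level, ωB97M-V/def2-TZVP, gives this step a barrier of 40.9 kcal/mol and a reaction energy of +17.0 kcal/mol. At ωB97M-V/def2-TZVP the median reaction energy for this step's class would be about +18 kcal/mol in place of +8.6 kcal/mol. At ωB97M-V/def2-TZVP the median reaction energy for the 1,3-dipolar cycloaddition of a nitrile oxide to an alkene would be about -45 kcal/mol in place of -34.6 kcal/mol.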